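The bonds to make and break stand in the drawing `C[SiH:6](C)[O:1]/[CH:8]=[CH:3]\[C:2](c1ccc(F)cc1)=[O:7]>>C[SiH:6](C)[O:7]/[C:2](c1ccc(F)cc1)=[CH:3]\[CH:8]=[O:1]`: O7-Si6 has to form and O1-Si6 has to break. The step drawn here, read from left to right, is a 1,5-shift of a silyl group between the two oxygens of a silyl enol ether of a 1,3-dicarbonyl compound.

The starting molecule holds a row of five atoms, O1, C8, C3, C2 and O7, with the silicon on the O1 end of it. Si6 bears two methyl groups and one hydrogen, and its fourth bond goes to O1. O1 is tied by a single bond to C8, which carries one hydrogen and a double bond to C3. C3 carries one hydrogen as well, and a single bond to C2. As drawn, O1 and C2 stand on the same side of C3-C8. C2 is a ketone carbon: it holds O7 by a double bond, and its remaining bond goes to a para-fluorophenyl ring, a six-membered ring with the fluorine on the carbon opposite the one joined to C2. O7 bears nothing else and has no bond to silicon in the reactant.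

Four other bonds change in the same step. C8-O1 rises to a double bond and C3-C8 drops to a single bond. C2-C3 rises to a double bond and O7-C2 drops to a single bond. Nothing changes at the methyl groups, at the hydrogen on Si6, at the hydrogens on C3 and C8, or in the fluorinated ring.

New in the product `C[SiH:6](C)[O:7]/[C:2](=[CH:3]\[CH:8]=[O:1])c1ccc(F)cc1` is the silyl group on O7. C2 now bears O7, the aryl ring and a double bond to C3, and C8 is an aldehyde carbon with O1 as its carbonyl oxygen. As drawn, O7 and C8 stand on the same side of C2-C3.

B3LYP-D3(BJ)/def2-SVP for energies, geometries and harmonic frequencies alike, an ideal gas at 298.15 K and 1 atm; in this class one molecule passes through the saddle point, and barriers count from the reactant at its lowest located minimum. The Gibbs free energy of activation is the electronic barrier plus the changes in zero-point energy and thermal enthalpy, plus the entropy term, which is minus the temperature times the change in entropy. A correction of +2.9 kcal/mol leads from 7.4 kcal/mol in electronic energy to 10.3 kcal/mol in free energy. The entropy term alone comes to +3.7 kcal/mol: a single molecule keeps its translation and nearly all its rotation on the way to the saddle point. Four in five of 106 counted reactions of the class show a correction from +0.4 kcal/mol to +2.2 kcal/mol, median +1.2 kcal/mol; here it lies over that range. A margin of 1.0 kcal/mol around the electronic barrier plus 1.2 kcal/mol took in at least four in five of these reactions: keep it for a further reaction. This reaction's own sum, 8.6 kcal/mol, misses the computed 10.3 kcal/mol by 1.7 kcal/mol: outside the margin.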